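I read the drawing for its bonds: `Brc1[c:1]([O-:7])c(Oc2c(cc(cc2)Br)Br)ccc1Br.C=C[CH2:2][Br:8]>>c1(Br)cc(Br)ccc1Oc1[c:1](c(c(Br)cc1)Br)[O:7][CH2:2]C=C.[Br-:8]`. O7-C2 is the new bond, and C2-Br8 is lost. O7 sits on C1 of the substrate and bears the formal negative charge. C2 is the methylene carbon of the allyl bromide, next to the carbon-carbon double bond. In the products O7 is neutral and joined to both C1 and C2, and Br8 stands alone as bromide. The change drawn is a displacement of halide from an alkyl halide by an aryloxide.

What do I have to settle? How high is the barrier of this step? Is that one number, or several? What changes when I change the kind of energy, and what changes when I change the zero of the count?

I need an energy now, and I fix what it means: numbers mean gas-phase electronic energy, counted from the separate molecules, except where stated. Energies and coordinates were produced by OrbMol v2 (a neural network potential). I begin with the bare number. This step has a barrier of 5.2 kcal/mol above the separated molecules, in electronic energy. The path started from a single starting conformer.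

Next I go to free energy, with low modes treated after Grimme. In that treatment each vibration's entropy lies between that of a harmonic oscillator and that of a free rotor, the softer the vibration the closer to the rotor, while zero-point energy and enthalpy stay harmonic. On the scale of free energy (low modes after Grimme, 298 K, 1 atm), the barrier from the separate molecules lies 13.8 kcal/mol above its value in electronic energy. The step now has a barrier of 19.0 kcal/mol above the separate molecules, in free energy.

I turn to the zero, and I return to electronic energy. Two zeros are open to me: the two molecules apart, or the two partners lying together at the minimum on the reactant side. Counting from the complex of both partners instead of the separated molecules puts 11.2 kcal/mol on the electronic barrier. The saddle point carries a barrier of 16.4 kcal/mol above the complex of both partners, in electronic energy. Now free energy again, from that same zero. I write down a barrier of 17.4 kcal/mol above the partners' complex, in free energy. The potential stands in for ωB97M-V in def2-TZVPD.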